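`C[C:6](C)=[CH:4][CH:7]=[C:8](N)N`

Two methyl groups sit on C6 at one end of the chain and two amino groups on C8 at the other, with one hydrogen each on the inner carbons C4 and C7: `C[C:6](C)=[CH:4][CH:7]=[C:8](N)N>>C[C:6]1(C)[CH:4]=[CH:7][C:8]1(N)N`. The bonds that change in this step: a carbon-carbon bond forms, a carbon-carbon single bond becomes a double bond and two carbon-carbon double bonds become single bonds; the members of its class, steps that start from one molecule, drawn from a public data set and recomputed here, share this pattern. The sorting looks at the changing bonds and at which of them share an atom, at nothing beyond in the molecule; the members hold up to 10 non-hydrogen atoms.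

Reading the reactant: it's an open-chain conjugated diene, neutral, with the backbone C6, C4, C7, C8. As drawn, C6-C4 and C8-C7 are the two double bonds, and C7-C4 is the single bond between them. Neither end carbon carries a hydrogen. One molecule goes in, one comes out, and the two are isomers.

The chain ends are the atoms to connect: C8-C6 forms, joining the carbon with the methyl groups to the carbon with the amino groups. C8-C7 drops to a single bond, C6-C4 drops to a single bond, and C7-C4 rises to a double bond. At the saddle point the reacting atoms form a ring of four atoms.

The product is a cyclobutene, with a new ring of four carbons. C6 is now a saturated ring carbon bearing the two methyl groups, C8 a saturated ring carbon bearing the two amino groups, and C4 and C7 are the alkene carbons of the ring, with one hydrogen each.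

Barriers from the minimum at the reactant end of the path, in electronic energy, in the gas phase, on geometries optimised at B3LYP-D3(BJ)/def2-SVP. This step's barrier is 48.4 kcal/mol at B3LYP/def2-SVP and 46.7 kcal/mol at B3LYP-D3(BJ)/def2-SVP: it moves by -1.7 kcal/mol. The 388 steps of its class computed alike show -0.5 kcal/mol in the median for that change, eight of ten between -1.2 kcal/mol and +0.1 kcal/mol: this step lies under the lower end of that span. In the median the class hardly moves, by -0.5 kcal/mol: what matters is the allowance; the barrier at B3LYP-D3(BJ)/def2-SVP of a next step computed alike is estimated by its barrier at B3LYP/def2-SVP with the class's median added, give or take 0.7 kcal/mol: the sum lay that near in eight of ten or more of the steps counted. With nothing added this step's barriers at B3LYP/def2-SVP and at B3LYP-D3(BJ)/def2-SVP lie 1.7 kcal/mol apart; the sum with the median, 47.9 kcal/mol, is 1.2 kcal/mol off, outside the allowance. This step is one of the 388 steps counted.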